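The bonds to be made and broken are read from the named atoms of the reaction as drawn: `C[C:2](C)=[N+:9]=[CH-:4].C[CH2:6]C>>C[C:2](C)([N:9]=[CH2:4])[CH:6](C)C`. What changes in this step is this: a carbon-carbon bond forms, a carbon-hydrogen bond forms, a carbon-hydrogen bond breaks and a carbon-nitrogen double bond becomes a single bond; the class of this step holds steps that start from two molecules, taken from a public data set and computed anew, that share one pattern of such changes with it. Of a structure only the changing bonds, and which of them have an atom in common, decide on membership; 9 non-hydrogen atoms is the largest member's size.

C2-C6 forms, C4-H6 forms and C6-H6 breaks, and C2-N9 drops to a single bond. One molecule is a chain of three heavy atoms, C2, N9 and C4, linked by two double bonds. C2 carries two methyl groups, N9 carries the formal positive charge, and C4 carries one hydrogen and the formal negative charge. The other molecule is propane, whose central carbon C6 carries two methyl groups, the hydrogen H6 and one further hydrogen. Each end of the chain takes one new partner from propane: C4 takes H6, and C2 takes C6. The two carbons that receive a new partner are thus the two ends of the chain, with N9 between them. The product carries no formal charge. In it, C2 bears four non-hydrogen neighbours: its two methyl groups, N9 and C6. C4 is now a methylene end with the former H6 as one of its two hydrogens, and C6 bears C2 in the position that H6 held.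

One level throughout, B3LYP-D3(BJ)/def2-SVP, geometries and harmonic frequencies included; 298.15 K, ideal gases at 1 atm each; in this class two molecules meet at the saddle point; each barrier is taken from the separated molecules. A Gibbs free energy of activation adds to the electronic barrier the changes in zero-point energy, thermal enthalpy and, times minus the temperature, entropy. +10.4 kcal/mol: that is the correction of this step, whose barrier is 37.1 kcal/mol in electronic energy and 47.5 kcal/mol in free energy. The entropy term alone comes to +12.4 kcal/mol: at the saddle point two molecules move as one unit, and free motion has turned into vibration. Four in five of 47 counted steps of the class show a correction from +8.0 kcal/mol to +11.7 kcal/mol, median +9.7 kcal/mol; this step's correction lies inside that range. To estimate a further step of this class, add 9.7 kcal/mol to its electronic barrier and expect to be within 2.0 kcal/mol, as for at least four in five counted steps. The rule's answer for this step is 46.8 kcal/mol, the calculated barrier 47.5 kcal/mol; they part by 0.7 kcal/mol: inside the margin.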